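In `CC[C:2]#[N+:4][N-:3][CH:9]=[CH2:5]>>CC[C:2]1=[N:4][N:3]=[CH:9][CH2:5]1`, the bond to be made is C2-C5, and no bond has to break outright. As drawn, from left to right, this step is a 1,5-electrocyclisation of an N-vinyl nitrile imine. The molecule on the left is an open chain carrying formal charges: C2 bears an ethyl group and is triply bonded to N4, which has the formal plus charge; N4 is singly bonded to N3, which has the formal minus charge; and N3 holds the vinyl group, with C9 as its inner carbon, bearing one hydrogen, and C5 as its methylene end. The molecule on the right is an uncharged five-membered ring made of C2, N4, N3, C9 and C5, with C5 as a ring methylene. C2-N4 is a double bond in that ring. N3-C9 rises to a double bond. C9-C5 drops to a single bond. The comparison is of electronic energies in the gas phase; both levels are run on one set of geometries, from B3LYP-D3(BJ)/def2-SVP; by reaction energy is meant the difference between the reactant and the product, each at its lowest located minimum. This step's reaction energy reads -36.0 kcal/mol at B3LYP/def2-SVP and -37.9 kcal/mol at B3LYP-D3(BJ)/def2-SVP: the reaction energy shifts by -1.9 kcal/mol. For this class (133 counted steps), the shift has a median of -1.5 kcal/mol, eight of ten from -2.1 kcal/mol to -0.7 kcal/mol; this step, one of those counted, lies inside that span. On a further step of the class, the estimate of the reaction energy at B3LYP-D3(BJ)/def2-SVP is the value at B3LYP/def2-SVP less 1.5 kcal/mol, usually to within 0.8 kcal/mol, that span's farthest reach from its median; it is the shift's spread that the margin measures: how near either level comes to the true value is another matter. Worked on this step, -36.0 kcal/mol less 1.5 kcal/mol makes -37.5 kcal/mol, against -37.9 kcal/mol at B3LYP-D3(BJ)/def2-SVP, a gap of 0.4 kcal/mol, inside the margin.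

How often such an estimate holds was counted on some computed cases of the class; for further cases it may hold less often.

B3LYP-D3(BJ)/def2-SVP puts this step's reaction energy too high: on the same geometries ωB97M-V/def2-TZVP gives -49.9 kcal/mol.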